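B: How long is each new carbon-carbon bond at the transition state of this step, and how large is the barrier?

A: Here are the structures: `C(/C)(=N/NC(c1ccncc1)=O)c1c(cccc1)OC(=O)/[CH:7]=[CH:1]/c1ccc(O)cc1O.[cH:9]1[cH:6][cH:4]o[cH:8]1>>N(C(c1ccncc1)=O)/N=C(\C)c1ccccc1OC(=O)[C@@H:7]1[C@H:8]2O[C@@H:4]([C@H:1]1c1c(cc(cc1)O)O)[CH:6]=[CH:9]2`

B: Which atoms have to bond?

A: C1 and C7 are the alkene carbons of the substrate. C4 and C8 are the furan carbons next to the ring oxygen. C1-C4 forms and C7-C8 forms, and a new ring closes. The reaction is a Diels-Alder reaction.

B: What sits on the reacting atoms?

A: C7 carries the ester carbonyl and C1 carries the dihydroxyphenyl ring. C4 and C8 each carry one hydrogen, and each is bonded to the ring oxygen. The ester's other oxygen bears a benzene ring, and that ring carries the side chain with a pyridine ring.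

B: And the bonds inside the partners?

A: C7-C1 becomes a single bond. C4-C6 and C9-C8 drop to single bonds, and C6-C9 becomes double. In the product the furan oxygen bridges C4 and C8.

B: The substituents on C1 and C7 differ. Are the new bonds unequal at the transition state, and which is the longer?

A: C7-C8 at the transition state, 2.17 Å, is longer than C1-C4, 2.01 Å.

B: Lengths are one measure. What do the bond orders say?

A: GFN2-xTB provided charges and Wiberg bond orders. The new bonds show a C1-C4 bond order of 0.43 at the transition state and a C7-C8 bond order of 0.33.

B: What about the bonds inside each partner?

A: The alkene shows a C7-C1 bond order of 1.35. The furan ring shows a C4-C6 bond order of 1.28, a C6-C9 bond order of 1.57 and a C9-C8 bond order of 1.30.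

B: Which partner gives electrons?

A: The furan has given up electron density at the transition state, and the substrate has taken up electron density at the saddle point.

B: Now the energies. How high is the climb?

A: Counting starts at the two partners' complex, with gas-phase electronic energy. Both energies and geometries come from OrbMol v2, which is a neural network potential. The potential aims to copy ωB97M-V with def2-TZVPD. A small network taught on related steps at the potential's target DFT level corrected geometries and energies alike. The calculation puts the step at a barrier that comes to 27.1 kcal/mol. Only one starting arrangement and conformer of the partners was followed.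

B: And the product side?

A: The step comes out with a -3.8 kcal/mol reaction energy between the two end minima. The carbonyl group on the alkene lies under the diene (endo), and the other approach is not told here.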